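Student: What happens, bond by bond, when the six-membered ring `c1ccnnc1` closes across itself to give `C1=C[C@H]2N=N[C@@H]12`, and how high is the climb?

Tutor: Let us begin with what the drawings show. The reactant is a ring of six atoms, written with labels as `[n:4]1[n:7][cH:1][cH:3][cH:6][cH:5]1`. N4 and N7 are neighbours. C1 is bonded to N7 and C5 is bonded to N4, and each of these two carbons carries one hydrogen and nothing else. The other two ring atoms, C3 and C6, also carry one hydrogen each and lie between C1 and C5 on the carbon side. In the product `[N:4]1=[N:7][C@H:1]2[C@@H:5]1[CH:6]=[CH:3]2` the bond C5-C1 forms across the ring. That cuts the six-membered ring into two four-membered rings that share the new bond. One of them holds N4 and N7, now drawn with a double bond, and the other holds C3 and C6, also drawn with a double bond. No bond of the drawn reactant is broken.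

What would one expect from the structures alone? The forecaster reasoned that the reactant would give up its delocalization altogether. It reasoned that the bicyclic product should lie high above the reactant. The forecaster thought that the reverse opening would need a barrier of its own, so the forward barrier should be the climb to the product with that reverse barrier on top. The forecaster argued that C5-C1 would have to be largely made where the energy stops going up, so it expected a late transition state. The forecaster pictured the closure as a single continuous motion through one saddle, and it expected no intermediate along the way.

Now we walk along the path. Two conventions come with us: barriers are counted from the minimum at the reactant end of the path; unless something else is named they are given in electronic energy, in the gas phase, at B3LYP-D3(BJ)/def2-SVP, and bond orders are Wiberg bond orders in the IAO basis.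

The thing to watch is the distance between C1 and C5 across the ring. At the start of the bond changes the calculation finds that at 3% of the stretch of the path in which the bonds change the electronic energy at B3LYP-D3(BJ)/def2-SVP in the gas phase is 94.4 kcal/mol above the minimum at the reactant end of the path, with C5-C1 at 2.29 Å (bond order 0.16).

Where does the top lie? By the calculation, the transition state lies at 57% of the stretch of the path in which the bonds change. The climb to that point comes out as a barrier of 101.6 kcal/mol in electronic energy above the minimum at the reactant end of the path at B3LYP-D3(BJ)/def2-SVP in the gas phase. With the second functional on the same geometries the calculation gives a barrier of 95.6 kcal/mol in electronic energy above the minimum at the reactant end of the path at ωB97M-V/def2-TZVP//B3LYP-D3(BJ)/def2-SVP in the gas phase.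

Beyond the top, look again at the same pair of carbons and at the energy. There the calculation finds that at 75% of the stretch of the path in which the bonds change the electronic energy at B3LYP-D3(BJ)/def2-SVP in the gas phase is 97.4 kcal/mol above the minimum at the reactant end of the path, with C5-C1 at 1.81 Å (bond order 0.76).

What became of the three expectations? On the height: the blind forecast of 78.0 kcal/mol for the barrier in electronic energy above the minimum at the reactant end of the path at B3LYP-D3(BJ)/def2-SVP in the gas phase came out 23.6 kcal/mol too low. On the place of the saddle: the blind forecast that the transition state would be late does not hold: judged by how far the bond changes have come, the transition state is central. On the course of the path: the forecast that the path would run in one stage holds: the path runs in one stage.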